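`COC[S:9]C.N#Cc1ccc([C:7](=[O:3])[O:6][OH:8])cc1`

Start with the sulfur. S9 sits between two carbons: a methyl group on one side and a methylene carbon on the other, and that methylene carbon also carries a methoxy group, which puts an ether oxygen one carbon away from S9. The other molecule has its reacting atoms in a chain hanging off a benzene ring: C7 is bonded to the ring, double-bonded to O3 and single-bonded to O6; O6 is bonded to O8, and O8 carries H8. On the ring, the cyano group stands para to C7. Drawn in full, the step is `COC[S:9]C.N#Cc1ccc([C:7](=[O:3])[O:6][OH:8])cc1>>COC[S@:9](C)=[O:8].N#Cc1ccc([C:7]([OH:3])=[O:6])cc1`. The step drawn here, read from left to right, is an oxidation of a sulfide or thiophene at sulfur by a peracid.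

O8 is the oxygen that passes to the sulfur. S9-O8 forms and O8-O6 breaks. O8-H8 breaks as well, and H8-O3 forms, which puts the hydrogen on the oxygen that started as the carbonyl oxygen. O6-C7 rises to a double bond and C7-O3 drops to a single bond. The benzene ring, the cyano group, the methyl group and the methoxy group keep all their bonds as drawn. What is new on the sulfur side is the oxygen O8: S9 bears it by a double bond as drawn, next to its two carbons, and the product is drawn with a definite configuration at S9. What is new on the other side is a carboxylic acid on the ring, with O6 as its carbonyl oxygen and O3 as its hydroxyl oxygen, carrying H8.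

Geometries from B3LYP-D3(BJ)/def2-SVP; on them electronic energies in the gas phase, barriers from the separated molecules. This step's barrier reads 6.9 kcal/mol at B3LYP/def2-SVP and 2.8 kcal/mol at B3LYP-D3(BJ)/def2-SVP, a move by -4.1 kcal/mol. Of its class 68 steps are computed alike: for them that move has a median of -3.8 kcal/mol, and eight of ten lie between -5.6 kcal/mol and -3.2 kcal/mol: this step lies inside that span. For a next step of this class computed alike: add the class's median to the barrier at B3LYP/def2-SVP and allow for 1.8 kcal/mol: in eight of ten or more of these steps the sum lay that near the barrier at B3LYP-D3(BJ)/def2-SVP. For this step the sum is 3.1 kcal/mol and the barrier at B3LYP-D3(BJ)/def2-SVP 2.8 kcal/mol: 0.3 kcal/mol apart, within the allowance; taken as it is, the barrier at B3LYP/def2-SVP misses that at B3LYP-D3(BJ)/def2-SVP by 4.1 kcal/mol; this step is one of the 68 steps counted.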